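What happens, bond by bond, when this diazo compound meets this imine, and how high is its barrier?

Start with the groups on the reacting atoms in the drawing, `C[CH:4]=[N+:7]=[N-:6].C/[CH:1]=[N:5]/c1ccc(Cl)cc1>>C[C@@H:4]1[N:7]=[N:6][N:5](c2ccc(Cl)cc2)[C@@H:1]1C`: each reacting carbon carries a methyl group and one hydrogen, and the imine nitrogen carries a para-chlorophenyl ring. The step drawn here, read from left to right, is a 1,3-dipolar cycloaddition of a diazo compound to an imine.

Take the diazo partner, `C[CH:4]=[N+:7]=[N-:6]`, which is a chain of three reacting atoms. C4 stands at one end, with its methyl group and its hydrogen, and is double-bonded to N7, the central nitrogen, which carries the formal positive charge. N6 stands at the other end, double-bonded to N7, and carries the formal negative charge. The imine, `C/[CH:1]=[N:5]/c1ccc(Cl)cc1`, is drawn as the E isomer, with a double bond between C1 and N5. C1 bears a methyl group and a hydrogen; N5 bears the aryl ring, whose chlorine stands para to the ring's link to N5. Neither atom of that double bond carries a formal charge.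

The two ends of the diazo chain meet the two ends of the imine double bond. Two new bonds form: C4-C1 joins the two carbons, and N6-N5 joins the end nitrogen of the diazo partner to the imine nitrogen. C4-N7 drops to a single bond, and C1-N5 drops to a single bond. At the saddle point the reacting atoms C4, N7, N6, N5 and C1 form a ring of five atoms.

The product, `C[C@@H:4]1[N:7]=[N:6][N:5](c2ccc(Cl)cc2)[C@@H:1]1C`, is a five-membered ring drawn with no formal charges and with a double bond between N7 and N6. C4 and C1 are now stereocentres, each bearing its methyl group and its hydrogen, and N5 bears the aryl ring.

On geometries from B3LYP-D3(BJ)/def2-SVP throughout: electronic energies in the gas phase, with barriers from the separated molecules. From B3LYP-D3(BJ)/def2-SVP to B3LYP-D3(BJ)/def2-TZVP this step's barrier goes from 12.0 kcal/mol to 14.6 kcal/mol: by +2.6 kcal/mol. In its class, 46 steps computed alike, the same change comes to +3.2 kcal/mol in the median and to between +2.3 kcal/mol and +4.9 kcal/mol in eight of ten: this step lies inside that span. A next step of this class computed alike: its barrier at B3LYP-D3(BJ)/def2-SVP plus the class's median, give or take 1.7 kcal/mol, is what to expect at B3LYP-D3(BJ)/def2-TZVP: it held in eight of ten or more of these steps. This step's own sum, 15.2 kcal/mol, misses its barrier at B3LYP-D3(BJ)/def2-TZVP by 0.6 kcal/mol: within the allowance; with nothing added the two barriers lie 2.6 kcal/mol apart; this step is one of the 46 steps counted.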